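`C[S@:1](=[O:6])[CH2:2][CH2:4]C(F)(F)F>>C[S:1][OH:6].FC(F)(F)[CH:4]=[CH2:2]`

`CC(=O)O[CH2:4][CH2:2][S@:1](C)=[O:6]>>CC(=O)O[CH:4]=[CH2:2].C[S:1][OH:6]`

One class holds both reactions shown: taken from left to right as drawn, either one is a sulfoxide syn elimination.

The single change between the two structures lies in the chain on S1: C4 carries a trifluoromethyl group in the 3,3,3-trifluoropropyl member and an acetoxy group, attached through its ester oxygen, in the 2-acetoxyethyl member. On the left-hand side of each reaction stands one sulfoxide, in which S1 bears a methyl group, O6 and the chain of C2 and C4, with H4 on C4. On the right-hand side stand two molecules: a small sulfur compound, in which the former H4 is bonded to O6 and O6 to S1, and an alkene made of C2 and C4. The same bonds change in both reactions: H4-O6 forms, H4-C4 breaks, C2-S1 breaks, S1-O6 drops to a single bond, and C4-C2 rises to a double bond. The changed group stands directly on C4, an atom whose bonds change, on both sides. On the left, C4 is a saturated carbon of the chain; on the right, it is an alkene carbon, with C2 as the methylene end.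

Gas phase and electronic energy are common to the four reaction energies; one definition serves both members: right-hand side less left-hand side, taken between the separate, relaxed molecules of the two sides; lower means further towards the negative; at 1.0 kcal/mol or less apart, two reaction energies are too close to call; structures are not part of the comparison: reactants and products are those optimised at B3LYP-D3(BJ)/def2-SVP for both levels. The 3,3,3-trifluoropropyl member has a reaction energy of 14.9 kcal/mol at B3LYP-D3(BJ)/def2-SVP, the 2-acetoxyethyl member one of 11.1 kcal/mol: the 2-acetoxyethyl member is lower in reaction energy by 3.8 kcal/mol. At ωB97M-V/def2-TZVP the 3,3,3-trifluoropropyl member shows a reaction energy of 21.5 kcal/mol, the 2-acetoxyethyl member one of 17.8 kcal/mol; the difference comes to 3.7 kcal/mol, and the lower value belongs to the 2-acetoxyethyl member. On paper, the 2-acetoxyethyl member's reaction forwards and the 3,3,3-trifluoropropyl member's backwards add up to an exchange, whose energy is the 2-acetoxyethyl member's reaction energy less the 3,3,3-trifluoropropyl member's. As the level changes, the 3,3,3-trifluoropropyl member's reaction energy shifts by +6.6 kcal/mol, the 2-acetoxyethyl member's by +6.7 kcal/mol; the difference was -3.8 kcal/mol and becomes -3.7 kcal/mol: a change of 0.1 kcal/mol. For 72 pairs from 66 reactions of the class, one reaction energy shifts by 6.3 kcal/mol and a pair's difference by 1.0 kcal/mol (median sizes); in eight pairs out of ten the difference changes by 1.6 kcal/mol at most; 47 pairs can be ranked at B3LYP-D3(BJ)/def2-SVP, and at ωB97M-V/def2-TZVP the ranking is unchanged in 38, reversed in none and lost, as too close, in 9; this pair is part of that count. If the pair is a new one of this class, the difference at B3LYP-D3(BJ)/def2-SVP serves as the estimate at ωB97M-V/def2-TZVP, to within 1.6 kcal/mol eight times out of ten; the lower member stays the lower in 38 of 47 pairs that can be ranked; single reaction energies are shifted at least twice as much, 6.3 kcal/mol against 1.0 kcal/mol in the median; whether either level is right in itself, these counts do not say. In this pair the difference changes by 0.1 kcal/mol, within the rule's 1.6 kcal/mol; the 2-acetoxyethyl member stays the lower member, at B3LYP-D3(BJ)/def2-SVP and at ωB97M-V/def2-TZVP.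

How often such an estimate holds was counted on some computed cases of the class; for further cases it may hold less often.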